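How high is the barrier to turning this amide about its central bond? We begin at the board, with the drawing.

`[NH:2]([C:4](=[O:7])[C@@H:3]1C[C@H]1[C@]12[C@@H](COC2)CSC(=N1)N)[c:1]1[cH:5]cc(cn1)F`

The moving part is C4-N2. It joins the carbonyl carbon C4, which carries the cyclopropane through C3, to N2, which carries H2 and the fluoropyridine ring through C1.

What happens here is a turn around the bond from carbon to nitrogen of an N-aryl amide. C1 and H2 trade places: C1 is on the side of O7 at the start, H2 at the end. The origin of both energies and geometries is OrbMol v2, which is a neural network potential. Before we read its output, we retell the forecast written from the drawing alone.

The forecaster saw C4-N2 as a secondary amide bond with partial double-bond character, weakened because the lone pair on N2 was also shared with the electron-poor fluoropyridine ring and because the cyclopropane donated a little into the carbonyl. The start looked like the usual arrangement, with the ring able to lie nearly flat, its C5 hydrogen softly touching O7, and its nitrogen turned away from the carbonyl with the dipoles opposed. The end, the forecaster reasoned, lost that contact, worsened the dipoles and pushed the ring toward the cyclopropane at C3, forcing a twist that cost conjugation. At the saddle point the lone pair on N2 left the carbonyl and N2 pyramidalised, partly recovering conjugation into the ring. The forecaster judged the gas-phase barrier somewhat below that of a simple alkyl amide, with the stable start adding back to it. With resonance gone, C4-N2 was pictured stretching toward a single bond.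

Now the numbers come in. The measure is gas-phase electronic energy, from the first minimum. We compute a barrier of 11.9 kcal/mol and 5.9 kcal/mol for the reverse step. The barrier is that of a single starting conformer. The second minimum sits 6.0 kcal/mol above the first. The guess of 6.0 kcal/mol for end minus start met the computed value. For the barrier the forecast came to 17.0 kcal/mol, 5.1 kcal/mol too high.

We turn now to the geometry. C4-N2 comes to 1.46 Å in the transition state, against 1.37 Å at the start and 1.40 Å at the end. The guess of 1.44 Å for the axis at the transition state came out 0.02 Å too short. We follow the turn through its angles. At the saddle point the dihedral angle O7-C4-N2-H2 comes to 84°; it is about -170° at the start and about 5° at the end. The torsion angle O7-C4-N2-C1 goes from about 0° at the start to -51° at the saddle point and to about -135° at the end. At the saddle point C1 and H2 straddle the carbonyl plane and lean toward O7. At the start the angle sum at N2 is 360°, at the transition state about 345°, at the end 350°. C4-O7 goes from 1.22 Å through 1.20 Å in the transition structure to 1.21 Å.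

The motion reaches beyond the axis. The group joined through C3-C4 turns as well, and a turn about N2-C1 comes with the motion. The tilt about N2-C1, counted from flat, is about 10° at the start, about 40° at the saddle and about 20° at the end.

We keep the provenance on the board as well. The potential was fitted to ωB97M-V in def2-TZVPD. A last note goes up beside it. Just one of the two ways over the top was calculated.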